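Notes to self on a methyl shift with ring opening. The forecaster had the drawn structures, the list of changing bonds, the level and the medium, and no number from any calculation. The reactant is `[H]/N=[C:3]1/O[N:7]1[C:9](C)(C)[CH3:5]` and the product is `[H]/N=[C:3](/O[N:7]=[C:9](C)C)[CH3:5]`.

What the drawings show. In the reactant C3, the oxygen and N7 make a three-membered ring. C3 also carries a double bond to the imino nitrogen outside the ring. N7 carries the tert-butyl group, with C9 as its central carbon and C5 as one of its methyl carbons. In the product the ring is gone. C3-N7 breaks, C5-C9 breaks, and C5-C3 forms as a new bond. C9-N7 rises to a double bond. The reacting atoms C3, N7, C9 and C5 form a ring of four atoms at the saddle point.

Now the forecast. The forecaster reasoned that opening the small ring should help the cleavage of C3-N7. It expected the product to be a good deal more stable than the reactant. Against that, the forecaster argued that a migrating methyl would be bound properly to neither carbon at the saddle point. The forecaster judged methyl to be a poor migrating group. From these opposing pushes it expected a barrier on the high side. For the geometry, the forecaster pictured C3-N7 stretched beyond a normal single bond, and it expected C5-C9 to be stretched to a like degree. The forecaster thought that a strongly stabilised product should keep the transition state from being late, so its guessed position was central.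

Next, the geometry from the calculation. The saddle point has C5-C9 at 1.88 Å and C3-N7 at 2.32 Å and C5-C3 at 2.18 Å at the transition state.

A word on definitions for what comes next: bond orders are Wiberg bond orders in the IAO basis and charges are IAO charges, at B3LYP-D3(BJ)/def2-SVP on the data set's geometries. The two breaking bonds appear as C5-C9 with a bond order of 0.62 at the transition state and C3-N7 with a bond order of 0.25. The new bond appears as C5-C3 with a bond order of 0.32, and the bond that becomes double as C9-N7 with a bond order of 1.30. On how far each breaking bond has come: C5-C9 stands at 37% of its change in bond order, and C3-N7 stands at 75% of its change in bond order. For the forming bond, C5-C3 stands at 32% of its change in bond order. On the methyl's two bonds: at the transition state, C5-C9 and C5-C3 are about equally far along. Averaged, the three forming and breaking bonds have made 48% of their change in bond order on average at the transition state. The migrating carbon shows up as C5 with a charge of -0.48 e, and its target as C3 with a charge of 0.32 e.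

Then the energies, with the convention up front: unless something else is named, an energy here is an electronic energy at B3LYP-D3/TZVP in the gas phase, and a barrier is counted from the reactant as the data set optimised it on its own. The energies are the RGD1 data set's own, at B3LYP-D3/TZVP; the set assigned the saddle point to this reaction with a trained classifier and reports no path followed from it at a DFT level; bond orders and charges are ours, at B3LYP-D3(BJ)/def2-SVP on the data set's geometries. The data set lists this step in the opposite direction: the side told here as the reactant is the one that it lists as the product, and the barrier told here is counted from the data set's own energies of the saddle point and of that side. The calculation gives a 72.7 kcal/mol barrier in electronic energy at B3LYP-D3/TZVP in the gas phase (above the reactant as the data set optimised it on its own). Between the two sides the calculation gives a reaction energy of -27.4 kcal/mol in electronic energy at B3LYP-D3/TZVP in the gas phase (between the molecules of the two sides, each as the data set optimised it on its own). For the way back the calculation gives a reverse barrier in electronic energy at B3LYP-D3/TZVP in the gas phase (above the product as the data set optimised it on its own) that comes to 100.0 kcal/mol.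

Item by item now. On the barrier: the blind forecast of 42.0 kcal/mol for the barrier in electronic energy at B3LYP-D3/TZVP in the gas phase (above the reactant as the data set optimised it on its own) lies 30.7 kcal/mol under the calculated value. On the bond from the methyl to the quaternary carbon: the blind forecast of 2.10 Å for C5-C9 at the transition state is 0.22 Å longer than the calculated value. On the ring bond: the forecast of 2.05 Å for C3-N7 is 0.27 Å shorter than the calculated value. On the position of the saddle point: the blind forecast that the transition state would be central holds: the transition state is central.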